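Let us start with the drawing, and I want you to read it atom by atom. Here is the reaction as drawn: `C[C:9]#[N+:6][N-:1][CH:3]=[C:5](C)[CH3:10]>>C/[CH:9]=[N:6]/[N:1]=[CH:3]\[C:5](C)=[CH2:10]`. On the left, C9 carries a methyl group and is tied to N6 by a triple bond. N6 bears the positive formal charge, and its neighbour N1 bears the negative one. N1 is joined to C3, a carbon with one hydrogen, and C3 is double-bonded to C5. What sits on C5? Two methyl groups, and one of them is C10, which holds H10. On the right, the former H10 stands on C9, and C10 is now a methylene end on C5. So H10-C10 breaks and H10-C9 forms. Now walk along the chain: C10-C5 rises to a double bond, C5-C3 drops to a single bond, and C3-N1 rises to a double bond. N6-C9 is drawn triple on the left and double on the right, and both formal charges are gone from the drawing.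

As drawn, from left to right, this step is a [1,6] shift of hydrogen from a methyl group, cis to the dipole on the far carbon of the vinyl group, to the nitrile carbon of an N-vinyl nitrile imine, giving an azine. This shift is one of two rival steps of this nitrile imine, and this calculation does not show it to beat the other, ring closure to a 4H-pyrazole.

You have the step, so what is open? How high is its barrier? What becomes of that number when the level of theory changes? And where does the step end in energy? One saddle point can carry several barrier numbers, each of them correct, so you have to say which one you mean. Let us fix the convention: energies are given in electronic energy at ωB97M-V/def2-TZVP//B3LYP-D3(BJ)/def2-SVP in the gas phase and a barrier is counted from the reactant at its lowest located minimum, unless something else is named. This shift of hydrogen has a barrier of 27.3 kcal/mol at ωB97M-V/def2-TZVP//B3LYP-D3(BJ)/def2-SVP in the gas phase, in electronic energy, above the reactant at its lowest located minimum.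

Now change the level of theory: what becomes of the number? Level after level on the same structures (the saddle point and the minima on both sides, from B3LYP-D3(BJ)/def2-SVP), the barrier in electronic energy above the reactant at its lowest located minimum in the gas phase reads 25.9 kcal/mol at B3LYP-D3(BJ)/def2-SVP, 27.9 kcal/mol at M06-2X/6-311+G(d,p), 27.3 kcal/mol at M06-2X/6-31G(d), 25.1 kcal/mol at PBE0-D3(BJ)/def2-TZVP and 27.3 kcal/mol at ωB97M-V/def2-TZVP. Three of these values can also be read as shifts against the level that supplied the geometries. How large is each shift? For the first comparison, with B3LYP-D3(BJ)/def2-SVP as the reference, M06-2X/6-311+G(d,p)//B3LYP-D3(BJ)/def2-SVP gives a barrier, counted from the reactant at its lowest located minimum, that is 2.0 kcal/mol higher, in electronic energy in the gas phase. For the second, with B3LYP-D3(BJ)/def2-SVP as the reference, M06-2X/6-31G(d)//B3LYP-D3(BJ)/def2-SVP gives a barrier, counted from the reactant at its lowest located minimum, that is 1.4 kcal/mol higher, in electronic energy in the gas phase. For the third, with B3LYP-D3(BJ)/def2-SVP as the reference, PBE0-D3(BJ)/def2-TZVP//B3LYP-D3(BJ)/def2-SVP moves the barrier, counted from the reactant at its lowest located minimum, by no more than 0.8 kcal/mol, in electronic energy in the gas phase: the two values count as about the same.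

And where does the step lead? The step has a -27.1 kcal/mol reaction energy at ωB97M-V/def2-TZVP//B3LYP-D3(BJ)/def2-SVP in the gas phase, in electronic energy, between the minima at the two ends of the path. The same path has a -21.4 kcal/mol reaction energy at B3LYP-D3(BJ)/def2-SVP in the gas phase, in electronic energy, between the minima at the two ends of the path.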